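`CC(C)/[CH:4]=[S+:1]/[O-:7].O=C(C(F)(F)F)[CH:9]=[CH2:5]`

Five reacting atoms, S1, O7, C9, C5 and C4, form the ring at the saddle point of `CC(C)/[CH:4]=[S+:1]/[O-:7].O=C(C(F)(F)F)[CH:9]=[CH2:5]>>CC(C)[C@H:4]1[S:1][O:7][C@@H:9](C(=O)C(F)(F)F)[CH2:5]1`. The step drawn here, read from left to right, is a 1,3-dipolar cycloaddition of a sulfine (a thiocarbonyl oxide) to an alkene. In the left-hand partner, C4 carries the isopropyl group and a hydrogen and is double-bonded to S1. S1 bears a positive formal charge and is joined to O7, which bears the negative charge. The other partner is an alkene: C5 is its methylene end, and C9 bears a carbonyl group that ends in a trifluoromethyl group.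

Reading across the arrow, C4-C5 is a new bond, and O7-C9 is a new bond. C4-S1 drops to a single bond, and C5-C9 drops to a single bond. S1-O7 is drawn as a single bond on both sides. The drawn product is a five-membered ring with sulfur and oxygen as neighbours, and it has no formal charges. The saddle point is endo, with the carbonyl group on C9 s-trans to the reacting C5-C9 double bond. This saddle point and the minima on both sides were optimised at B3LYP-D3(BJ)/def2-SVP, and every other level here is a single point on those structures.

How high is the barrier of this step? How far does that number differ from level to level while the structures stay as they are? Unless something else is named, an energy here is an electronic energy at B3LYP-D3(BJ)/def2-SVP in the gas phase, and a barrier is counted from the separated molecules.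

Three further levels stand beside the geometry's own. Two of them use its basis set, and one uses another. On the same basis set, going from B3LYP-D3(BJ)/def2-SVP to PBE0-D3(BJ)/def2-SVP//B3LYP-D3(BJ)/def2-SVP, in electronic energy in the gas phase, moves the barrier, counted from the separated molecules, by 0.1 kcal/mol, which counts as about the same. Still on that basis set, going from B3LYP-D3(BJ)/def2-SVP to ωB97X-D/def2-SVP//B3LYP-D3(BJ)/def2-SVP, in electronic energy in the gas phase, raises the barrier, counted from the separated molecules, by 6.3 kcal/mol. With the other basis set, going from B3LYP-D3(BJ)/def2-SVP to ωB97M-V/def2-TZVP//B3LYP-D3(BJ)/def2-SVP, in electronic energy in the gas phase, raises the barrier, counted from the separated molecules, by 12.9 kcal/mol.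

What, then, are the barriers themselves? The calculation finds for this step a 5.3 kcal/mol barrier in electronic energy above the separated molecules at B3LYP-D3(BJ)/def2-SVP in the gas phase. Next comes a 5.2 kcal/mol barrier in electronic energy above the separated molecules at PBE0-D3(BJ)/def2-SVP//B3LYP-D3(BJ)/def2-SVP in the gas phase. Then the step shows an 11.6 kcal/mol barrier in electronic energy above the separated molecules at ωB97X-D/def2-SVP//B3LYP-D3(BJ)/def2-SVP in the gas phase. The remaining level gives it an 18.3 kcal/mol barrier in electronic energy above the separated molecules at ωB97M-V/def2-TZVP//B3LYP-D3(BJ)/def2-SVP in the gas phase.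

What separates the two sides of the arrow? The step as drawn has a reaction energy of -40.9 kcal/mol in electronic energy between the separate, relaxed molecules of the two sides at B3LYP-D3(BJ)/def2-SVP in the gas phase. Next comes a reaction energy of -48.1 kcal/mol in electronic energy between the separate, relaxed molecules of the two sides at PBE0-D3(BJ)/def2-SVP//B3LYP-D3(BJ)/def2-SVP in the gas phase. Then the step shows a reaction energy of -46.5 kcal/mol in electronic energy between the separate, relaxed molecules of the two sides at ωB97X-D/def2-SVP//B3LYP-D3(BJ)/def2-SVP in the gas phase. The remaining level gives it a reaction energy of -32.4 kcal/mol in electronic energy between the separate, relaxed molecules of the two sides at ωB97M-V/def2-TZVP//B3LYP-D3(BJ)/def2-SVP in the gas phase.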